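What stays the same on both sides of this step is every bond: start and end are drawn alike, and the whole event is a swing about one ring-to-ring bond. Which of these two swings costs more? The drawings are the place to begin.

Here is `[c:3]1([n:4](-[c:5]2[n:8]c(-c3ccccc3)s[c:1]2-[c:2]2ccccc2)[cH:7]cc(=S)n1)[OH:6]`, case A, where N4-C5 moves, and here is `c12c(c[c:17](O)[c:11]([c:10]2[O:9]C)-[c:13]2[cH:14]c(-c3cccnc3)n[n:16]2-[c:15]2ccc(S(N)(=O)=O)cc2)occ1`, case B, where C11-C13 moves. In each the step is a biaryl-type turn through the plane. Both axes run from a six-membered ring to a five-membered ring, and in both a hydroxy group and an aryl ring stand beside the axis. They part in the remaining neighbours. On the six-membered side, case B has a methoxy group where case A has a hydrogen. The axis of case A also leaves from a ring nitrogen, in a ring holding a second nitrogen and a sulfur doubly bonded to carbon, while the axis of case B leaves from a ring carbon of a benzene ring fused to a furan. OrbMol v2 (a neural network potential) provided coordinates and energies. Each path runs from a starting form through a saddle point to an end form, and the atoms beside the axis are the ones to watch.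

Take case A first. Next to the axis of case A, C7 bears a hydrogen, C3 bears a hydroxy group, N8 is bare and C1 bears an aryl ring. At the transition state C3 of case A faces N8 and C7 faces C1, and where C3 of case A passes N8, the nearest approach is H6···N8 at 1.63 Å. Here H6 is the hydrogen of the hydroxy group on C3. At the saddle point the angle between the two ring planes of case A comes to 0°; it is about 45° before the turn and about 45° after the turn. C1-C2 of case A turns as well on the way. C2 belongs to the phenyl ring on C1, the ring that stands beside the axis. Gas-phase electronic energy is meant, measured from the starting form. The climb comes to a barrier of 4.6 kcal/mol for case A. One starting conformer of each molecule was followed. The end minus the start of case A is 0.0 kcal/mol, too little to call one the lower.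

Now case B, read in the same order. Around C11-C13 of case B, C10 bears a methoxy group, C17 bears a hydroxy group, N16 bears an aryl ring and C14 bears a hydrogen. Going through the plane brings C10 of case B past C14 and C17 past N16, and where C10 of case B passes C14, O9···H14 closes to 2.08 Å in the transition structure. Here O9 is the methoxy oxygen and H14 sits on C14. At the saddle point the angle between the two ring planes of case B comes to 4°; it is about 60° before the turn and about 75° after the turn. O9-C10 of case B turns as well on the way, and the group joined through N16-C15 of case B turns as well. The path tops out with a barrier of 16.5 kcal/mol for case B. The potential was built to copy ωB97M-V in def2-TZVPD. The end of case B lies at 0.7 kcal/mol against the start, which counts as level. A single transition state was found in each molecule, and more may exist.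

That brings us to your question. Case B has the higher barrier, 11.9 kcal/mol above that of case A. Look again at what lies away from each axis: a sulfonamide on an aryl ring, a fused furan and a pyridine ring in case B, and a doubly bonded sulfur and one of the phenyl rings in case A. These are different molecules, so a gap in barrier need not come from the axis alone.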